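In the step `C/[CH:5]=[C:9](/N)[CH:8](O)[OH:4]>>C[C@@H:5]([OH:4])/[C:9](N)=[CH:8]/O`, which bonds change, and what correction separates the two values of its barrier?

The bonds change in a ring of four reacting atoms at the saddle point: C5, C9, C8 and O4. The class of this step gathers steps that start from one molecule, drawn from two public data sets and recomputed at one level, in each of which, as here, a carbon-oxygen bond forms, a carbon-oxygen bond breaks, a carbon-carbon single bond becomes a double bond and a carbon-carbon double bond becomes a single bond. The class takes in which changing bonds share an atom and leaves out all else in a structure; in size the members go up to 10 non-hydrogen atoms.

The reactant is an open chain of four carbons: a methyl group on C5, C5 double-bonded to C9, and C9 joined by a single bond to C8. C5 bears one hydrogen besides the methyl group, and C9 bears an amino group. C8 is a saturated carbon with one hydrogen and two hydroxyl groups; O4 is the oxygen of one of them, and the other has no label. O4 has no bond to C5 in the reactant, and C8 and C9 stand between the two atoms. In the step, the new bond C5-O4 forms and C8-O4 breaks. C9-C5 drops to a single bond, and C8-C9 rises to a double bond. The product has a hydroxyl group on C5, which now also bears the methyl group, one hydrogen and C9, and is a stereocentre as drawn. C9 bears the amino group and a double bond to C8, and C8 holds one hydrogen and one hydroxyl group.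

One level throughout, B3LYP-D3(BJ)/def2-SVP, gas phase, geometries and harmonic frequencies included; in this class one molecule passes through the saddle point; each barrier is taken from the minimum at the reactant end of the path. The energy that vibrations keep at absolute zero, the zero-point energy, differs between starting point and saddle point: that difference is added to the electronic barrier. -2.5 kcal/mol: that is the correction of this step, whose barrier is 65.9 kcal/mol in electronic energy and 63.4 kcal/mol with zero-point energy. 284 steps of the class are counted: their median correction is -2.5 kcal/mol, and four of five run from -3.2 kcal/mol to -1.6 kcal/mol; this step's correction lies inside that range. On a further step of the class take 2.5 kcal/mol off the electronic barrier and keep a margin of 0.9 kcal/mol: that held in at least four of five counted steps. Here: 63.4 kcal/mol with the median correction, 63.4 kcal/mol by the calculation: 0.0 kcal/mol apart, inside the margin.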